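Student: Looking at `[BH3-:5][NH3+:8].C/[CH:7]=[N:3]/C>>[BH2:5][NH2:8].C[CH2:7][NH:3]C`, which bonds have to be made and broken, and what does the calculation say about the barrier of this step?

Tutor: Two bonds form and two break: H8-N3 forms, H5-C7 forms, H8-N8 breaks and B5-H5 breaks. As drawn, from left to right, this step is a transfer of two hydrogens from an amine borane to an imine. Take the amine borane on the left. B5 carries a formal negative charge, N8 carries a formal positive charge, and a single line joins the two atoms. B5 bears three hydrogens, H5 among them. N8 bears three hydrogens, H8 among them. Now take the imine. C7 bears a methyl group and one hydrogen, N3 bears a methyl group, and a double bond joins C7 to N3. The two methyl groups are drawn trans across that double bond. Each of the two hydrogens that travel starts on one of two neighbouring atoms of the amine borane and arrives on one of two neighbouring atoms of the imine. H5 goes from boron to carbon, from B5 to C7. H8 goes from nitrogen to nitrogen, from N8 to N3. C7-N3 drops to a single bond. Two neutral molecules stand on the right. One is the secondary amine, in which C7 now bears the former H5 and N3 now bears the former H8. The other is the aminoborane, in which B5 and N8 each bear two hydrogens and a single line still joins them, as drawn. On geometries from B3LYP-D3(BJ)/def2-SVP throughout: electronic energies in the gas phase, with barriers from the separated molecules. 5.2 kcal/mol at B3LYP-D3(BJ)/def2-SVP, 9.7 kcal/mol at B3LYP-D3(BJ)/def2-TZVP: this step's barrier moves by +4.5 kcal/mol between the two. For that change the class's median is +4.4 kcal/mol over 52 steps computed alike; eight of ten lie between +4.1 kcal/mol and +5.5 kcal/mol; this step lies inside that span. Add the class's median to a barrier at B3LYP-D3(BJ)/def2-SVP: in eight of ten or more of these steps the sum lay within 1.1 kcal/mol of the barrier at B3LYP-D3(BJ)/def2-TZVP; on a next step of the class allow for as much. For this step too the sum came within the allowance: 9.6 kcal/mol, 0.1 kcal/mol from its barrier at B3LYP-D3(BJ)/def2-TZVP; with nothing added the two barriers lie 4.5 kcal/mol apart; this step is one of the 52 steps counted.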